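What did the forecaster have in front of it? It had the structures, the list of bonds that change, the level, the medium and the question. It had no number from the calculation. Put yourself in that seat and read the reaction as drawn: `c1ccc([CH:5]=[N+:3]=[N-:7])cc1.C[C:6]#[CH:9]>>C[C:6]1=[CH:9][N:7]=[N:3][C@@H:5]1c1ccccc1`. As drawn, from left to right, this step is a 1,3-dipolar cycloaddition of a diazo compound to an alkyne. Partner A is `[N-:7]=[N+:3]=[CH:5]c1ccccc1`, which bears N3, C5 and N7, and partner B is `[CH:9]#[C:6]C`, which bears C6 and C9.

Read the drawing with me. C5 carries the phenyl group and one hydrogen, and it is joined to N3, which is joined in turn to the terminal N7. In the alkyne, C6 bears the methyl group and C9 bears the hydrogen. What must happen? Two bonds form, C5-C6 and N7-C9, and a ring of five atoms closes: C5, C6, C9, N7 and N3. In the drawn product C5-N3 drops to a single bond, and C6-C9, a triple bond on the left, stands as a double bond on the right.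

Now follow the reasoning made from this alone. The forecaster reasoned that the phenyl group on C5 would spread out the dipole and stabilise partner A somewhat. It expected that to push the barrier up a little. The forecaster argued that the acceptor orbital of the alkyne should have its larger coefficient on C9, and that C9 would prefer to meet C5. It judged the pairing of C5 with C6 to be the less natural one. The drawn path should therefore cost more than the other orientation of the alkyne would.

What about the geometry? The forecaster judged C5 to be the stronger nucleophilic end of the dipole. It concluded that C5-C6 should be more advanced than N7-C9, even with the methyl group on C6. It expected a clear difference between the two lengths. And how early or late should the transition state be? The forecaster reasoned that the step should release much energy because two sigma bonds would form at the cost of pi bonding alone. It concluded that the transition state should lie early.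

Now the calculation, one item at a time. You need the convention for every energy that comes: unless something else is named, barriers are counted from the separated molecules and given in electronic energy, in the gas phase, at ωB97M-V/def2-TZVP//B3LYP-D3(BJ)/def2-SVP. How high is the climb? On the geometries optimised at B3LYP-D3(BJ)/def2-SVP, the saddle point's and those of the minima on both sides, the barrier in electronic energy above the separated molecules in the gas phase comes to 14.5 kcal/mol at B3LYP-D3(BJ)/def2-SVP, 16.4 kcal/mol at M06-2X/6-31G(d), 19.9 kcal/mol at M06-2X/def2-TZVP, 20.0 kcal/mol at ωB97X-D/def2-TZVP and 18.0 kcal/mol at ωB97M-V/def2-TZVP. The blind forecast of 17.5 kcal/mol for the barrier in electronic energy above the separated molecules at ωB97M-V/def2-TZVP//B3LYP-D3(BJ)/def2-SVP in the gas phase turned out 0.5 kcal/mol too low, which counts as a hit.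

For the step as a whole, the calculation finds a -52.3 kcal/mol reaction energy at ωB97M-V/def2-TZVP//B3LYP-D3(BJ)/def2-SVP in the gas phase, in electronic energy, between the separate, relaxed molecules of the two sides. Swap the medium and look at the climb again. At B3LYP-D3(BJ)/def2-SVP, in electronic energy, the SMD (solvation model based on density) continuum model of acetonitrile in place of the gas phase raises the barrier, counted from the separated molecules, by 1.6 kcal/mol. At B3LYP-D3(BJ)/def2-SVP, in electronic energy, the SMD (solvation model based on density) continuum model of toluene in place of the gas phase raises the barrier, counted from the separated molecules, by 1.1 kcal/mol.

Next, split the climb into what distorting the two partners costs and what their contact returns. The 19.0 kcal/mol of electronic energy to distort partner A, the 10.4 kcal/mol of electronic energy to distort partner B and the electronic interaction energy of -14.9 kcal/mol between them add up to the barrier of 14.5 kcal/mol in electronic energy above the separated molecules at B3LYP-D3(BJ)/def2-SVP in the gas phase. The electronic distortion energy of partner A at B3LYP-D3(BJ)/def2-SVP in the gas phase, 19.0 kcal/mol, is larger than that of partner B, 10.4 kcal/mol.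

Which pair of frontier orbitals lies closer? Partner A brings the HOMO of partner A at -5.6 eV at B3LYP-D3(BJ)/def2-SVP and the LUMO of partner A at -1.7 eV at B3LYP-D3(BJ)/def2-SVP. Partner B brings the HOMO of partner B at -7.3 eV at B3LYP-D3(BJ)/def2-SVP and the LUMO of partner B at 1.3 eV at B3LYP-D3(BJ)/def2-SVP. The gap from the HOMO of partner B to the LUMO of partner A at B3LYP-D3(BJ)/def2-SVP, 5.6 eV, is smaller than the gap from the HOMO of partner A to the LUMO of partner B at B3LYP-D3(BJ)/def2-SVP, 6.9 eV.

Now the saddle point itself. The optimised structure has a single imaginary frequency of 480i cm-1. What moves along that mode? Of the stretching of the two forming bonds in the imaginary mode, C5-C6 makes up 58%.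

Take the forming bonds one at a time. For the bond joining the two carbon ends, the optimised structure has a C5-C6 distance of 2.28 Å at the transition state. The forecast of 2.25 Å for C5-C6 turned out 0.03 Å too short, which counts as a hit. For the bond from nitrogen to carbon, the same structure has an N7-C9 distance of 2.23 Å. The forecast of 2.45 Å for N7-C9 turned out 0.22 Å too long. The finished ring shows a C5-C6 distance of 1.51 Å at the product end of the path and an N7-C9 distance of 1.43 Å.

One definition now: by bond order is meant the Wiberg bond order in the IAO basis, by charge the IAO charge, at B3LYP-D3(BJ)/def2-SVP. How far have the two new bonds come? The bond order of C5-C6 at the transition state, 0.29, and that of N7-C9, 0.30, are about the same. C5-C6 has made 29% of its change in bond order at the transition state, and N7-C9 has made 27% of its change in bond order. At the transition state, C5-C6 and N7-C9 are about equally far along, and the calculation gives a synchronicity of 0.96 at the transition state. Among the bonds already present in the reactants, you find a bond order of 1.26 for C5-N3 at the transition state, a bond order of 2.54 for C6-C9 and a bond order of 2.27 for N7-N3.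

Has charge moved between the partners? Partner A has given up 0.06 e of charge at the transition state, and partner B has taken up 0.06 e of charge at the transition state. What of the path between the two ends? The path has a single stage. The two forming bonds have made 28% of their change in bond order on average at the transition state. Where on that path does the saddle point lie? The blind forecast that the transition state would be early holds: the transition state is early.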